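Faced with `O=C(O)[C@H]1CCCN(CCCC#C[c:4]2ccc[c:8](/N=N/c3ccccc3)[cH:3]2)C1.[CH3:2]>>O=C(O)[C@H]1CCCN(CCCC#C[C:4]2=CC=C[C:8](/N=N/c3ccccc3)[C@H:3]2[CH3:2])C1`, the forecaster reasoned that the methyl radical would go for ring carbon C3 and leave a ring radical behind.

In kind, the step is an addition of a small carbon radical to a carbon of a six-membered aromatic ring.

On the drawing, C3 is the ring carbon bearing a hydrogen. Its ring neighbours are C4, which carries the alkyne chain, and C8, which carries the azo group. The ring with the acid group sits at the far end of that chain. In the product C3 holds the methyl carbon C2 as well as its hydrogen, and C3-C2 is the bond that forms.

The forecaster judged the loss of the aromatic ring to be the main cost. It reasoned that the strong new bond would largely pay that back. The forecaster thought C3 the best site on the ring, since the unpaired electron should spread onto both C4 and C8. The azo group should be especially good at this, with spin running onto the nitrogens and into the far phenyl ring. The alkyne should add some delocalisation of its own. Polar effects should help slightly, with a weakly nucleophilic methyl radical meeting two mildly accepting groups. The chain and the ring at its far end should have essentially no effect. The forecaster reasoned from methyl addition to plain benzene and expected this double stabilisation to bring the barrier below that case. It pictured an early transition state, and it expected a long forming bond, slightly longer than on an unactivated ring.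

Now for the calculation.

The neural network potential OrbMol v2 provided both geometries and energies.

Numbers mean gas-phase electronic energy, measured from the separated molecules.

This step has a 3.9 kcal/mol barrier. One initial conformer lies behind the barrier.

The blind guess of 5.0 kcal/mol for the barrier lies 1.1 kcal/mol over the calculated value.

For the step as a whole there is a reaction energy of -27.6 kcal/mol, between the isolated, relaxed molecules of both sides.

Now the bonds around C3. The two ring bonds come in with C8-C3 at 1.39 Å at the reactant end and a C4-C3 distance of 1.39 Å at the reactant end of the path. The same pair shows C8-C3 measuring 1.41 Å at the saddle and a C4-C3 distance of 1.41 Å at the saddle. Then come a C8-C3 distance of 1.50 Å at the end of the path and a C4-C3 distance of 1.51 Å at the product end.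

For the methyl carbon the computation gives C3-C2 measuring 1.55 Å in the path's last minimum and a C3-C2 distance of 2.31 Å in the transition structure.

The guess of 2.33 Å for C3-C2 is 0.02 Å longer than the calculated value. The potential was built to copy ωB97M-V in def2-TZVPD. The energy of the separated reactants was raised by four tenths of a kcal/mol, to match DFT on similar steps.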